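`CCOC(=O)[C:8]1=[C:7](C)[CH2:6][C:3](=[O:9])[CH2:1]1>>CCOC(=O)[C:8]([C:7](C)=[CH2:6])=[CH2:1].[C-:3]#[O+:9]`

`COc1ccccc1[C:8]1=[C:7](C)[CH2:6][C:3](=[O:9])[CH2:1]1>>COc1ccccc1[C:8]([C:7](C)=[CH2:6])=[CH2:1].[C-:3]#[O+:9]`

The two reactions shown share their class: either one, taken from left to right as drawn, is a cheletropic loss of carbon monoxide from a cyclic ketone to a diene.

The ethoxycarbonyl member and the 2-methoxyphenyl member share one frame on the left-hand side: a five-membered ring of C1, C3, C6, C7 and C8, with C3 as the ketone carbon carrying O9. C7 and C8 are joined by the ring double bond, and C7 carries a methyl group. C1 and C6 are the two ring methylenes, one on each side of C3. On the right-hand side of each reaction stand two molecules: an open-chain diene and carbon monoxide. Reading across, two ring bonds are gone, C6-C3 and C1-C3, and that takes C3 and O9 out of the ring as carbon monoxide, whose C3-O9 is drawn as a triple bond where the ketone has a double one. C6-C7 rises to a double bond, C8-C1 rises to a double bond, and C7-C8 drops to a single bond, so C6 and C1 are now the methylene ends of the diene. The one thing that differs is the group on C8: an ethoxycarbonyl group in the ethoxycarbonyl member, a 2-methoxyphenyl group in the 2-methoxyphenyl member. On the left it sits on a ring alkene carbon, with C1 between C8 and C3; on the right it sits on an inner carbon of the diene. On both sides it stands directly on an atom whose bonds change.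

What is compared throughout is the electronic reaction energy in the gas phase; right-hand side less left-hand side, taken between the separate, relaxed molecules of the two sides: that is either member's reaction energy; the four numbers rest on the structures optimised at B3LYP-D3(BJ)/def2-SVP; two reaction energies within 1.0 kcal/mol of each other are too close to call; otherwise the more negative one is named as the lower. At B3LYP-D3(BJ)/def2-SVP the ethoxycarbonyl member shows a reaction energy of 35.9 kcal/mol, the 2-methoxyphenyl member one of 33.7 kcal/mol; the difference comes to 2.2 kcal/mol, and the lower value belongs to the 2-methoxyphenyl member. The reaction energies at B3LYP-D3(BJ)/def2-TZVP are 29.7 kcal/mol (the ethoxycarbonyl member) and 27.0 kcal/mol (the 2-methoxyphenyl member): the 2-methoxyphenyl member is lower in reaction energy by 2.7 kcal/mol. The difference, the 2-methoxyphenyl member's reaction energy less the ethoxycarbonyl member's, is what a formal exchange would cost or give: the 2-methoxyphenyl member's reaction forwards together with the ethoxycarbonyl member's backwards. The shifts from B3LYP-D3(BJ)/def2-SVP to B3LYP-D3(BJ)/def2-TZVP are -6.2 kcal/mol (the ethoxycarbonyl member) and -6.7 kcal/mol (the 2-methoxyphenyl member); that takes the difference from -2.2 kcal/mol to -2.7 kcal/mol: a change of 0.5 kcal/mol. From 264 reactions of this class 320 pairs were formed and counted: a reaction energy shifts by 6.2 kcal/mol in the median, a difference by 0.3 kcal/mol (sizes only); eight in ten differences change by 0.7 kcal/mol at most; for the 192 pairs that can be ranked at B3LYP-D3(BJ)/def2-SVP, the ranking at B3LYP-D3(BJ)/def2-TZVP is the same in 162, reversed in 1 and too close to call in 29; this pair was itself counted. For one more pair from the class, the difference at B3LYP-D3(BJ)/def2-SVP serves as the estimate at B3LYP-D3(BJ)/def2-TZVP, to within 0.7 kcal/mol eight times out of ten; of the 192 ranked pairs the ranking survives in 162; the 0.3 kcal/mol of a difference compares with 6.2 kcal/mol for a reaction energy on its own: at least double; agreement between the two settings is counted; the accuracy of either level is a separate matter. This pair: a change of 0.5 kcal/mol in the difference, within the 0.7 kcal/mol that covers eight pairs in ten; at B3LYP-D3(BJ)/def2-SVP as at B3LYP-D3(BJ)/def2-TZVP, the lower reaction energy belongs to the 2-methoxyphenyl member.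

How often such an estimate holds was counted on some computed cases of the class; for further cases it may hold less often.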